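`COC(=O)[C:7](C#N)=[N+:8]=[N-:6].C[C:2]#[C:1]CO`

Take the ring of five reacting atoms at the transition state, the ring in which the bonds change: C7, N8, N6, C2 and C1. Here is the whole reaction as drawn, with those atoms labelled: `COC(=O)[C:7](C#N)=[N+:8]=[N-:6].C[C:2]#[C:1]CO>>COC(=O)[C@:7]1(C#N)[N:8]=[N:6][C:2](C)=[C:1]1CO`.

What are you looking at on the left? One reactant is `COC(=O)[C:7](C#N)=[N+:8]=[N-:6]`, a diazo compound. C7 bears the methyl ester group and the cyano group, and it is doubly bonded to N8. N8 carries a formal positive charge and is doubly bonded in turn to N6, which carries a formal negative charge. The other reactant is `C[C:2]#[C:1]CO`, an alkyne. Its triple bond joins C2, which bears a methyl group, to C1, which bears a hydroxymethyl group. Count the atoms off the drawing: three from the diazo unit, C7, N8 and N6, and two from the alkyne, C1 and C2.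

Which end meets which end? Read it off the labels: C7 binds C1, the alkyne carbon with the hydroxymethyl group, and N6 binds C2, the alkyne carbon with the methyl group. Two bonds form, C7-C1 and N6-C2, and they close the ring. What becomes of the multiple bonds? C7-N8 drops to a single bond and C1-C2 drops to a double bond. N8-N6 is drawn as a double bond on both sides of the arrow. The ester, the cyano group, the methyl group and the hydroxymethyl group keep their bonds as drawn.

The product is `COC(=O)[C@:7]1(C#N)[N:8]=[N:6][C:2](C)=[C:1]1CO`, a ring of five atoms as drawn, with no formal charges left. C7 is now a ring carbon with four single bonds: to N8, to C1, to the ester carbon and to the cyano carbon. At the transition state the ester carbonyl group is s-trans to the reacting C7-N8 double bond. How high is the saddle point between these structures?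

Energies are electronic, at B3LYP-D3(BJ)/def2-SVP; the barrier is counted from the complex of the two partners; each number in a solvent rests on single points at the gas-phase geometries and is set against the gas phase; 0.5 kcal/mol or less counts as about the same. The calculation gives this cycloaddition a barrier of 23.7 kcal/mol in the gas phase. Acetonitrile raises the barrier by 1.5 kcal/mol in the conductor-like model and raises it by 1.4 kcal/mol in SMD. Toluene raises the barrier by 0.7 kcal/mol in the conductor-like model and raises it by 0.6 kcal/mol in SMD. In the conductor-like model the barrier comes out 0.8 kcal/mol higher in acetonitrile than in toluene. By charge is meant the IAO charge. The labelled atoms are C7, N8 and N6 of the diazo unit and C1 and C2 of the alkyne, and at them C7-C1 and N6-C2 form, C7-N8 drops to a single bond and C1-C2 drops to a double bond. The labelled atoms bear 0.24 e less charge, whatever its sign, at the transition state than at the reactant end of the path. Of every 100 steps computed alike whose labelled atoms bear over 0.10 e less charge, signs aside, at the transition state, acetonitrile in the conductor-like model lowers the barrier in 31, leaves it about the same in 36 and raises it in 33: this step is one of the 33 with the higher barrier; in SMD acetonitrile raises this step's barrier.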